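Bonds to make and break, off the drawing `N[C:6](C[CH:3]([NH2:2])[CH2:5]O)=[O:7]>>[H]/[N:2]=[CH:3]/C[C:6](N)([OH:7])[CH2:5]O`: C5-C6 and O7-H2 are to be made, C3-C5 and N2-H2 are to be broken. In this step a carbon-carbon bond forms, a hydrogen-oxygen bond forms, a carbon-carbon bond breaks, a hydrogen-nitrogen bond breaks, a carbon-nitrogen single bond becomes a double bond and a carbon-oxygen double bond becomes a single bond; the steps of its class, steps that start from one molecule, taken from a public data set and computed anew, all share this pattern of bonds between the same elements. For the class it counts which bonds change and which of them share an atom, nothing else in the molecule; no member has more than 10 non-hydrogen atoms.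

The reactant is a single open-chain molecule with four carbons in a row: C6, an unlabelled methylene, C3 and C5. C6 is the carbonyl carbon of a primary amide; it carries O7 as a double-bonded oxygen and an amino group. C3 is a methine carbon: it bears one hydrogen, the amino nitrogen N2, the unlabelled methylene and C5. N2 has two hydrogens, and H2 is one of them. C5 is a methylene carbon with a hydroxyl group on it. At the saddle point the reacting atoms C3, N2, H2, O7, C6 and C5 form a ring of six atoms. C5 is bonded to C3 in the reactant and to C6 in the product. H2 is bonded to N2 in the reactant and to O7 in the product. C3-N2 rises to a double bond, and C6-O7 drops to a single bond. What is new in the product: C3 and N2 make up an imine with one hydrogen on each, and C6 is a saturated carbon with four single-bonded neighbours, namely the hydroxyl oxygen O7, the amino group, C5 and the methylene.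

One level throughout, B3LYP-D3(BJ)/def2-SVP, geometries and harmonic frequencies included; 298.15 K, an ideal gas at 1 atm; in this class one molecule passes through the saddle point; each barrier is taken from the minimum at the reactant end of the path. To the electronic barrier are added the changes in zero-point energy and thermal enthalpy and the entropy term, which is minus the temperature times the change in entropy. In free energy the barrier of this step reads 72.7 kcal/mol, in electronic energy 74.2 kcal/mol: they differ by the correction, -1.5 kcal/mol. 53 steps of the class are counted: their median correction is -2.5 kcal/mol, and four of five run from -3.8 kcal/mol to -1.2 kcal/mol; this step's correction lies inside that range. The rule to carry over: electronic barrier less 2.5 kcal/mol gives the barrier in free energy, within 1.3 kcal/mol for at least four in five counted steps. For this step the median correction gives 71.7 kcal/mol, the computed barrier 72.7 kcal/mol: a gap of 1.0 kcal/mol, inside the margin.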